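Start with what sits on the reacting atoms in `C[C@@:5](O)([C:9]#N)[C:8](N)=[O:4]`. C5 is a fully substituted carbon: it carries a methyl group, a hydroxyl group, the cyano group through C9, and the amide carbon C8. C8 in turn carries an amino group and the carbonyl oxygen O4. The product `C[C@:5]1(O)[O:4][C@:8]1(N)[C:9]#N` is a three-membered ring made of C5, O4 and C8. The cyano group now stands on C8 next to the amino group, and C5 keeps its methyl and hydroxyl groups.

Reading one drawing against the other gives the list of changes. C5-C9 breaks. C8-C9 forms, so the cyano group has moved over by one carbon. C5-O4 forms and closes the small ring. C8-O4 drops to a single bond. The four reacting atoms C5, C9, C8 and O4 make up a ring of four atoms at the transition state.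

What would one expect from the drawings alone? The forecaster reasoned that the amide gives up its carbonyl and that the product carries a three-membered ring, so that the product should lie well above the reactant. The forecaster concluded that the transition state would be late. It reasoned that a strong bond to the nitrile carbon has to be broken while the small ring is built, so that the barrier should be very high. On the sequence, the forecaster pictured the cyano group being loosened from C5 and captured by C8, and expected O4 to close onto C5 only afterwards. The forecaster thought that migration and ring closure are fairly distinct events, so that the path through its one transition state should show two stages.

Now the path itself, from the reactant end. Two conventions come in here: charges are IAO charges and bond orders are Wiberg bond orders in the IAO basis, and barriers are counted from the minimum at the reactant end of the path; unless something else is named they are given in electronic energy, in the gas phase, at B3LYP-D3(BJ)/def2-SVP.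

The place to look on the way up is the cyano carbon and its two possible partners, C5 and C8. The calculation gives this situation: at 24% of the stretch of the path in which the bonds change the electronic energy at B3LYP-D3(BJ)/def2-SVP in the gas phase is 53.2 kcal/mol above the minimum at the reactant end of the path, with C8-C9 at 2.47 Å (bond order 0.04), C5-O4 at 2.34 Å (0.08), C5-C9 at 2.20 Å (0.52). For the old bond, C5-C9 is half changed at 25% of the stretch of the path in which the bonds change.

Where does the top of the path lie? According to the calculation, the transition state lies at 58% of that stretch. On its position: the blind forecast that the transition state would be late does not hold: judged by how far the bond changes have come, the transition state is central. For the height, the calculation gives a barrier of 78.4 kcal/mol in electronic energy above the minimum at the reactant end of the path at B3LYP-D3(BJ)/def2-SVP in the gas phase. A second energy on the same geometries gives a barrier of 77.8 kcal/mol in electronic energy above the minimum at the reactant end of the path at ωB97M-V/def2-TZVP//B3LYP-D3(BJ)/def2-SVP in the gas phase. On the height: the blind forecast of 60.0 kcal/mol for the barrier in electronic energy above the minimum at the reactant end of the path at B3LYP-D3(BJ)/def2-SVP in the gas phase came out 18.4 kcal/mol too low.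

Beyond the top, the thing to watch is the oxygen O4 and its distance to C5, next to the cyano carbon at its new home on C8. In the calculation, at 75% of the stretch of the path in which the bonds change the electronic energy at B3LYP-D3(BJ)/def2-SVP in the gas phase is 67.2 kcal/mol above the minimum at the reactant end of the path, with C8-C9 at 1.66 Å (bond order 0.82), C5-O4 at 2.00 Å (0.46), C5-C9 at 2.48 Å (0.02). The two new bonds can be placed one by one: C8-C9 is half changed at 62% of the stretch of the path in which the bonds change, and C5-O4 is half changed at 77% of that stretch.

Do the bonds change as one event or in sequence? For the old bond against the new carbon-carbon bond, along the path C8-C9 lags behind C5-C9. On the sequence of the two new bonds: the blind forecast that C8-C9 would change before C5-O4 along the path holds: along the path C8-C9 changes before C5-O4. On the shape of the path: the forecast that the path would run in two stages does not hold: the path has a single stage.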